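`N/[CH:8]=[CH:4]/[C:3](N)=[CH:2]\O`

Let us put the bond changes on the board. C2-C8 forms. C3-C2 drops to a single bond, C3-C4 rises to a double bond, and C4-C8 drops to a single bond. That is the whole list, and nothing on it breaks outright.

The starting material is `N/[CH:8]=[CH:4]/[C:3](N)=[CH:2]\O`, an open chain of four carbons. C8 at one end carries an amino group, C3 carries another, and C2 at the other end carries the hydroxyl group. C8 and C2 are the two termini, so joining them closes a ring, and we arrive at `N[CH:8]1[CH:2](O)[C:3](N)=[CH:4]1`. In that product both amino groups and the hydroxyl group are still attached to the same carbons as at the start. At the saddle point the reacting atoms C2, C3, C4 and C8 form a ring of four atoms.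

Now we want an energy, and for that we fix our convention: unless something else is named, an energy here is an electronic energy at B3LYP-D3(BJ)/def2-SVP in the gas phase, and a barrier is counted from the minimum at the reactant end of the path. The saddle point and the minima on both sides of it were optimised at B3LYP-D3(BJ)/def2-SVP, and every other level we write down is a single point on those structures.

So what is open? How high is the climb to this saddle point at the level that found the structures? How does the number look when the other levels are asked? And where does the cyclic product lie against the open chain?

We begin with the climb, going along the names one by one: keeping the structures of the saddle point and of the minima on both sides as B3LYP-D3(BJ)/def2-SVP gave them, the barrier in electronic energy above the minimum at the reactant end of the path in the gas phase is 35.8 kcal/mol at B3LYP-D3(BJ)/def2-SVP, 36.6 kcal/mol at B3LYP/def2-SVP, 38.1 kcal/mol at M06-2X/def2-TZVP and 37.0 kcal/mol at ωB97M-V/def2-TZVP.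

Next to that column we write the reaction energies, in the same order. For the geometry's own level we note a reaction energy of 4.4 kcal/mol in electronic energy between the minima at the two ends of the path at B3LYP-D3(BJ)/def2-SVP in the gas phase. With the dispersion term left out we have a reaction energy of 4.7 kcal/mol in electronic energy between the minima at the two ends of the path at B3LYP/def2-SVP//B3LYP-D3(BJ)/def2-SVP in the gas phase. Then comes a reaction energy of 3.4 kcal/mol in electronic energy between the minima at the two ends of the path at M06-2X/def2-TZVP//B3LYP-D3(BJ)/def2-SVP in the gas phase. The last entry is a reaction energy of 1.2 kcal/mol in electronic energy between the minima at the two ends of the path at ωB97M-V/def2-TZVP//B3LYP-D3(BJ)/def2-SVP in the gas phase.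

Now the shifts of the barrier against the geometry's own level. On the dispersion term, at B3LYP-D3(BJ)/def2-SVP, in electronic energy, the D3(BJ) dispersion term moves the barrier, counted from the minimum at the reactant end of the path, by 0.8 kcal/mol, which counts as about the same. Moving on, in electronic energy in the gas phase, the change from B3LYP-D3(BJ)/def2-SVP to M06-2X/def2-TZVP//B3LYP-D3(BJ)/def2-SVP raises the barrier, counted from the minimum at the reactant end of the path, by 2.3 kcal/mol. And finally, in electronic energy in the gas phase, the change from B3LYP-D3(BJ)/def2-SVP to ωB97M-V/def2-TZVP//B3LYP-D3(BJ)/def2-SVP raises the barrier, counted from the minimum at the reactant end of the path, by 1.2 kcal/mol.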